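`N/[C:3](=[CH:1]/O)[NH:7][NH:2]N`

Let us mark the ring on the board: at the saddle point the reacting atoms H2, N2, N7, C3 and C1 form a ring of five. Here is the whole step, `N/[C:3](=[CH:1]/O)[NH:7][NH:2]N>>N/[C:3]([CH2:1]O)=[NH+:7]/[N-:2]N`. In the reactant `N[NH:2][NH:7]/[C:3](N)=[CH:1]\O`, H2 hangs on N2, the nitrogen that also carries the terminal amino group. N2 is joined to N7, N7 to C3, and C3 is drawn with a double bond to C1, the carbon that bears the hydroxyl group. In the product `N[N-:2]/[NH+:7]=[C:3](/N)[CH2:1]O`, the former H2 is attached to C1. So C1-H2 forms and N2-H2 breaks, and C3-C1 drops to a single bond. The drawing of the product puts a double bond between C3 and N7, a positive formal charge on N7 and a negative one on N2. The amino group on C3 and the hydroxyl group on C1 are the same on both sides of the arrow.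

Now we need a convention for what comes next, and ours is this: energies are given in electronic energy at B3LYP-D3(BJ)/def2-SVP in the gas phase, unless something else is named, and a barrier is counted from the minimum at the reactant end of the path. The saddle point and the minima on both sides of it were optimised at that level, and every other level is a single point on those structures.

How high is the climb for moving H2 across this ring from N2 to C1? How high does the product lie above the reactant? And how does each answer move when we change the level?

For the geometry's own level we write down a barrier of 47.0 kcal/mol in electronic energy above the minimum at the reactant end of the path at B3LYP-D3(BJ)/def2-SVP in the gas phase. Beside it goes a reaction energy of 18.4 kcal/mol in electronic energy between the minima at the two ends of the path at B3LYP-D3(BJ)/def2-SVP in the gas phase.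

We begin with the closest relative in name, which lacks only the dispersion term, and we get a barrier of 46.9 kcal/mol in electronic energy above the minimum at the reactant end of the path at B3LYP/def2-SVP//B3LYP-D3(BJ)/def2-SVP in the gas phase. As a shift, at B3LYP-D3(BJ)/def2-SVP, in electronic energy, the D3(BJ) dispersion term moves the barrier, counted from the minimum at the reactant end of the path, by 0.1 kcal/mol, which counts as about the same. For the two ends of the path this level gives a reaction energy of 18.3 kcal/mol in electronic energy between the minima at the two ends of the path at B3LYP/def2-SVP//B3LYP-D3(BJ)/def2-SVP in the gas phase.

Next on the board comes a barrier of 49.2 kcal/mol in electronic energy above the minimum at the reactant end of the path at M06-2X/def2-TZVP//B3LYP-D3(BJ)/def2-SVP in the gas phase. Against our starting level, in electronic energy in the gas phase, the change from B3LYP-D3(BJ)/def2-SVP to M06-2X/def2-TZVP//B3LYP-D3(BJ)/def2-SVP raises the barrier, counted from the minimum at the reactant end of the path, by 2.1 kcal/mol. The companion number is a reaction energy of 23.9 kcal/mol in electronic energy between the minima at the two ends of the path at M06-2X/def2-TZVP//B3LYP-D3(BJ)/def2-SVP in the gas phase.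

The remaining level yields a barrier of 47.8 kcal/mol in electronic energy above the minimum at the reactant end of the path at ωB97M-V/def2-TZVP//B3LYP-D3(BJ)/def2-SVP in the gas phase. For the ends of the path we note a reaction energy of 24.2 kcal/mol in electronic energy between the minima at the two ends of the path at ωB97M-V/def2-TZVP//B3LYP-D3(BJ)/def2-SVP in the gas phase. And for the shift, in electronic energy in the gas phase, the change from B3LYP-D3(BJ)/def2-SVP to ωB97M-V/def2-TZVP//B3LYP-D3(BJ)/def2-SVP moves the barrier, counted from the minimum at the reactant end of the path, by 0.8 kcal/mol, which counts as about the same.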